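Two new bonds have to be made in `CC(C)(C)[C:8]1=[CH:9][CH:7]=[CH:6]C1.N#C[C:5]#[C:3]C#N>>CC(C)(C)[C@:8]12C[C@H:6]([CH:7]=[CH:9]1)[C:3](C#N)=[C:5]2C#N`: C8-C5 and C6-C3. The step drawn here, read from left to right, is a Diels-Alder reaction with an alkyne as the dienophile. None is severed outright: C8-C9 and C7-C6 drop to single bonds, C9-C7 rises to a double bond, and the triple bond C5-C3 drops to a double bond. C8 carries the tert-butyl group on the five-membered ring, and C5 and C3 each carry a cyano group. The remaining ring carbon is a methylene group, which links C8 and C6 in the product.

The saddle point and the minima on both sides were optimised at B3LYP-D3(BJ)/def2-SVP, and at that saddle point the reacting atoms form a ring of six atoms. Every other level here is a single point on those structures. How high is the barrier at each level, and what energy does each level assign to the whole step? Energies are given in electronic energy at B3LYP-D3(BJ)/def2-SVP in the gas phase and a barrier is counted from the separated molecules, unless something else is named.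

The shifts come before the barriers. The opening single point changes the basis set alone. With B3LYP-D3(BJ)/def2-SVP as the reference, B3LYP-D3(BJ)/def2-TZVP//B3LYP-D3(BJ)/def2-SVP gives a barrier, counted from the separated molecules, that is 2.0 kcal/mol higher, in electronic energy in the gas phase. Two single points then use a second functional on two basis sets. With B3LYP-D3(BJ)/def2-SVP as the reference, ωB97X-D/def2-SVP//B3LYP-D3(BJ)/def2-SVP gives a barrier, counted from the separated molecules, that is 3.5 kcal/mol higher, in electronic energy in the gas phase. The other basis set comes next. With B3LYP-D3(BJ)/def2-SVP as the reference, ωB97X-D/6-311+G(d,p)//B3LYP-D3(BJ)/def2-SVP gives a barrier, counted from the separated molecules, that is 4.2 kcal/mol higher, in electronic energy in the gas phase. Two further functionals remain, each with one basis set. With B3LYP-D3(BJ)/def2-SVP as the reference, ωB97M-V/def2-TZVP//B3LYP-D3(BJ)/def2-SVP gives a barrier, counted from the separated molecules, that is 4.4 kcal/mol higher, in electronic energy in the gas phase. The last single point completes the series. With B3LYP-D3(BJ)/def2-SVP as the reference, M06-2X/def2-TZVP//B3LYP-D3(BJ)/def2-SVP gives a barrier, counted from the separated molecules, that is 5.1 kcal/mol higher, in electronic energy in the gas phase.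

Now the barriers themselves, in the same order. The reference in the calculation is a 5.0 kcal/mol barrier above the separated molecules, in electronic energy at B3LYP-D3(BJ)/def2-SVP in the gas phase. The change of basis set leads to a 7.0 kcal/mol barrier above the separated molecules, in electronic energy at B3LYP-D3(BJ)/def2-TZVP//B3LYP-D3(BJ)/def2-SVP in the gas phase. The second functional brings an 8.5 kcal/mol barrier above the separated molecules, in electronic energy at ωB97X-D/def2-SVP//B3LYP-D3(BJ)/def2-SVP in the gas phase, and its other basis set brings a 9.2 kcal/mol barrier above the separated molecules, in electronic energy at ωB97X-D/6-311+G(d,p)//B3LYP-D3(BJ)/def2-SVP in the gas phase. The series closes with a 9.4 kcal/mol barrier above the separated molecules, in electronic energy at ωB97M-V/def2-TZVP//B3LYP-D3(BJ)/def2-SVP in the gas phase and a 10.1 kcal/mol barrier above the separated molecules, in electronic energy at M06-2X/def2-TZVP//B3LYP-D3(BJ)/def2-SVP in the gas phase.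

What do the same six levels assign to the step from end to end? The reference level places the product side at a -39.8 kcal/mol reaction energy between the separate, relaxed molecules of the two sides, in electronic energy at B3LYP-D3(BJ)/def2-SVP in the gas phase. Next comes a -34.8 kcal/mol reaction energy between the separate, relaxed molecules of the two sides, in electronic energy at B3LYP-D3(BJ)/def2-TZVP//B3LYP-D3(BJ)/def2-SVP in the gas phase. The second functional brings a -47.9 kcal/mol reaction energy between the separate, relaxed molecules of the two sides, in electronic energy at ωB97X-D/def2-SVP//B3LYP-D3(BJ)/def2-SVP in the gas phase, and its other basis set brings a -44.6 kcal/mol reaction energy between the separate, relaxed molecules of the two sides, in electronic energy at ωB97X-D/6-311+G(d,p)//B3LYP-D3(BJ)/def2-SVP in the gas phase. The series closes with a -45.4 kcal/mol reaction energy between the separate, relaxed molecules of the two sides, in electronic energy at ωB97M-V/def2-TZVP//B3LYP-D3(BJ)/def2-SVP in the gas phase and a -40.1 kcal/mol reaction energy between the separate, relaxed molecules of the two sides, in electronic energy at M06-2X/def2-TZVP//B3LYP-D3(BJ)/def2-SVP in the gas phase.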